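As drawn, the diene `CC[C:6]1=[CH:5][CH:7]=[CH:1]C1` is a five-membered ring whose diene unit runs from C6 through C5 and C7 to C1. An ethyl group sits on C6, while C1 bears only hydrogen. The partner `[CH2:8]=[CH:3]C#N` carries its cyano group on C3, and C8 is a plain methylene end. In the step `CC[C:6]1=[CH:5][CH:7]=[CH:1]C1.N#C[CH:3]=[CH2:8]>>CC[C@:6]12C[C@H:1]([CH:7]=[CH:5]1)[C@@H:3](C#N)[CH2:8]2`, C6-C8 forms and C1-C3 forms. C6-C5, C7-C1 and C8-C3 each drop to a single bond, and C5-C7 rises to a double bond. C6 ends as a bridgehead with four carbon neighbours in `CC[C@@]12C=C[C@@H](C1)[C@@H](C#N)C2`. The reacting atoms form a ring of six atoms at the transition state, and the path treated is the exo one.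

The forecaster reasoned that a ring-locked diene should react readily. It reasoned that the ethyl group on C6 would help the diene electronically, but that it would also hamper the closing of the bond at a carbon that becomes quaternary. With one cyano group as the only activation, the forecaster expected a barrier typical of such a pairing. For the reaction energy, the forecaster argued that trading two pi bonds for two sigma bonds should release much energy, and that the quaternary centre would temper this somewhat.

For the energies one convention applies: what follows is electronic energy at ωB97M-V/def2-TZVP on geometries from B3LYP-D3(BJ)/def2-SVP in the gas phase wherever nothing else is named, with each barrier counted from the separated molecules. The saddle point then lies at a 13.7 kcal/mol barrier in electronic energy above the separated molecules at ωB97M-V/def2-TZVP//B3LYP-D3(BJ)/def2-SVP in the gas phase. On this height, the blind forecast of 17.0 kcal/mol for the barrier in electronic energy above the separated molecules at ωB97M-V/def2-TZVP//B3LYP-D3(BJ)/def2-SVP in the gas phase came out 3.3 kcal/mol too high. The product side gives a reaction energy of -31.7 kcal/mol in electronic energy between the separate, relaxed molecules of the two sides at ωB97M-V/def2-TZVP//B3LYP-D3(BJ)/def2-SVP in the gas phase. The blind forecast of -31.0 kcal/mol for the reaction energy in electronic energy between the separate, relaxed molecules of the two sides at ωB97M-V/def2-TZVP//B3LYP-D3(BJ)/def2-SVP in the gas phase came out 0.7 kcal/mol too high, which counts as a hit.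

The same saddle point can be quoted in other kinds of energy. With vibrations at their lowest level included, the calculation has a 15.8 kcal/mol barrier in electronic energy with zero-point energy above the separated molecules at ωB97M-V/def2-TZVP//B3LYP-D3(BJ)/def2-SVP in the gas phase. Thermal terms lead to a 14.8 kcal/mol barrier in enthalpy above the separated molecules at ωB97M-V/def2-TZVP//B3LYP-D3(BJ)/def2-SVP in the gas phase. The free energy of activation is the free energy of the transition state minus that of the chosen starting point, at a stated temperature and standard state. Here it amounts to a 28.8 kcal/mol barrier in free energy (harmonic, 1 atm) above the separated molecules at ωB97M-V/def2-TZVP//B3LYP-D3(BJ)/def2-SVP in the gas phase. Treating the low modes differently yields a 29.0 kcal/mol barrier in free energy (low modes after Grimme, 1 atm) above the separated molecules at ωB97M-V/def2-TZVP//B3LYP-D3(BJ)/def2-SVP in the gas phase. Changing the standard state of the harmonic value gives a 26.9 kcal/mol barrier in free energy (harmonic, 1 M) above the separated molecules at ωB97M-V/def2-TZVP//B3LYP-D3(BJ)/def2-SVP in the gas phase.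

There remains the starting point of the count. The two partners form a complex on the way to the saddle point, and from there the climb is a 17.7 kcal/mol barrier in electronic energy above the complex of the two partners at ωB97M-V/def2-TZVP//B3LYP-D3(BJ)/def2-SVP in the gas phase. In free energy the corresponding figure is a 22.4 kcal/mol barrier in free energy (harmonic, 1 atm) above the complex of the two partners at ωB97M-V/def2-TZVP//B3LYP-D3(BJ)/def2-SVP in the gas phase. At the level of the geometries, counted from the complex of the two partners the barrier in electronic energy at B3LYP-D3(BJ)/def2-SVP in the gas phase is 5.6 kcal/mol higher than counted from the separated molecules. One caution: in a basis of this size each partner borrows the other's basis functions once the two are close, which lowers the complex and the transition state by a few kcal/mol against the separated molecules (basis-set superposition).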